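`C[C:9](C)=[CH2:4].Fc1c(F)c(F)c([C:10](=[O:3])[O:2][OH:5])c(F)c1F>>C[C:9]1(C)[CH2:4][O:5]1.Fc1c(F)c(F)c([C:10]([OH:3])=[O:2])c(F)c1F`

`C[C:9](C)=[CH2:4].Clc1ccc([C:10](=[O:3])[O:2][OH:5])cc1>>C[C:9]1(C)[CH2:4][O:5]1.Clc1ccc([C:10]([OH:3])=[O:2])cc1`

Each of the two reactions drawn here, read from left to right, is an epoxidation of an alkene by a peracid (the Prilezhaev reaction).

The pentafluorophenyl member and the 4-chlorophenyl member start from the same alkene, isobutene, whose double bond joins the methylene carbon C4 to C9, the carbon that carries two methyl groups. The other reactant in each is an aromatic peracid with the same reacting chain: C10 is double-bonded to O3 and single-bonded to O2, O2 is bonded to O5, and O5 carries H5. The bond changes are the same in both members. C4-O5 and C9-O5 form, and O5-O2 breaks. O5-H5 breaks and H5-O3 forms. C4-C9 drops to a single bond, O2-C10 rises to a double bond, and C10-O3 drops to a single bond. The one group that is changed is the aromatic ring on C10. In the pentafluorophenyl member this ring carries five fluorine atoms; in the 4-chlorophenyl member it carries one chlorine atom, para to C10, and four hydrogen atoms. No bond to C10 forms or breaks, and the ring stands next to O2 and O3 with C10 between them. One product is the same in both members: an epoxide, a three-membered ring of two carbons and one oxygen, with two methyl groups on one ring carbon. The other product is the carboxylic acid that bears the group of the member concerned.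

One set of geometries, from B3LYP-D3(BJ)/def2-SVP, serves both levels; no lower barrier is named where the two lie within 1.0 kcal/mol; a barrier means, for both members, the height above the separated molecules; the barriers are given in electronic energy, in the gas phase.

For the pentafluorophenyl member the barrier at B3LYP-D3(BJ)/def2-SVP is 7.3 kcal/mol, for the 4-chlorophenyl member it is 9.5 kcal/mol, a gap of 2.2 kcal/mol with the pentafluorophenyl member as the lower.

At ωB97M-V/def2-TZVP the barrier is 17.3 kcal/mol for the pentafluorophenyl member and 19.8 kcal/mol for the 4-chlorophenyl member; the gap is 2.5 kcal/mol, and the lower barrier is the pentafluorophenyl member's.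

From B3LYP-D3(BJ)/def2-SVP to ωB97M-V/def2-TZVP the pentafluorophenyl member's barrier moves by +10.0 kcal/mol and the 4-chlorophenyl member's by +10.3 kcal/mol; with its sign, as the 4-chlorophenyl member's barrier less the pentafluorophenyl member's, the gap reads +2.2 kcal/mol and then +2.5 kcal/mol: a move of 0.3 kcal/mol.

For the 474 pairs counted in this class, which 397 reactions make up, the median size of a barrier's move is 11.5 kcal/mol, that of a gap's move 0.7 kcal/mol; 1.3 kcal/mol or less is the move of eight gaps in ten; 354 of the pairs have a gap that is called at B3LYP-D3(BJ)/def2-SVP: at ωB97M-V/def2-TZVP the order is kept in 334 of these, turned round in 2 and too close to call in 18; this pair is among those counted.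

Should a further pair of this class come up, what the gap is at B3LYP-D3(BJ)/def2-SVP serves as the estimate at ωB97M-V/def2-TZVP, and eight of ten stay within 1.3 kcal/mol of that; a barrier by itself moves by 11.5 kcal/mol in the median, at least twice as far as a gap (0.7 kcal/mol); these numbers leave aside how near either level comes to the truth.

For this pair the gap's move is 0.3 kcal/mol: within the 1.3 kcal/mol that covers eight cases of ten; the pentafluorophenyl member has the lower barrier at B3LYP-D3(BJ)/def2-SVP and at ωB97M-V/def2-TZVP alike: the order holds.

How often such an estimate holds was counted on some computed cases of the class; for further cases it may hold less often.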